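`CC(C)/[CH:5]=[S+:9]/[O-:4].C[C:6]#[C:7]c1ccco1`

As drawn, carbon C5 of `CC(C)/[CH:5]=[S+:9]/[O-:4]` carries an isopropyl group and one hydrogen, and it is doubly bonded to S9, which in turn bears O4. The formal charges stand on these two heteroatoms: positive on S9, negative on O4. The other reactant, `C[C:6]#[C:7]c1ccco1`, holds a carbon-carbon triple bond between C6 and C7. C6 carries a methyl group. C7 carries a furan ring, attached through the ring carbon next to the furan oxygen. The three atoms C5, S9 and O4 make a chain with two open ends, and C6 and C7 are the two atoms that meet those ends.

In this step, the new bond C5-C7 forms and the new bond O4-C6 forms, joining the two molecules at both ends of the chain. In the same step, C5-S9 drops to a single bond, and C7-C6 drops from a triple to a double bond. Sulfur and oxygen are joined by a single line in both drawings, and the formal charges are gone from the product.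

The product is `C[C:6]1=[C:7](c2ccco2)[C@@H:5](C(C)C)[S:9][O:4]1`. It holds a five-membered ring of three carbons, one sulfur and one oxygen. Around this ring the atoms run C5, S9, O4, C6, C7 and back to C5, with the double bond between C6 and C7. The furan ring is drawn alike on both sides of the reaction. The isopropyl group stays on C5, which keeps its hydrogen and is drawn as a stereocentre with a defined configuration. The methyl group stays on C6, now bonded to the ring oxygen O4. The furan ring stays on C7, so the isopropyl and furan groups end up on neighbouring ring carbons.

As drawn, this reaction is a 1,3-dipolar cycloaddition of a sulfine (a thiocarbonyl oxide) to an alkyne; a card of that class is counted over 39 such reactions that we have computed ourselves, each with a path that joins its two ends; all of them pair a thiocarbonyl S-oxide with an internal alkyne, and vary in the group trans to the oxygen on the thiocarbonyl S-oxide's hydrogen-bearing carbon and in the group on the triple bond across from the methyl group. The level is ωB97M-V/def2-TZVP//B3LYP-D3(BJ)/def2-SVP in the gas phase, the energies are electronic, and a barrier counts from the separated molecules. On the card the middle eight tenths of the barriers run from 17.9 kcal/mol to 24.1 kcal/mol, around a median of 21.2 kcal/mol. The card's test on itself: each member is left out in turn and given the median of the others; the mean absolute error is 2.0 kcal/mol, and 49% of the estimates lie within two kcal/mol. Left out in its turn, this reaction is given 21.3 kcal/mol. The barrier from the calculation itself is 20.4 kcal/mol. This barrier lies inside the span in which eight of ten of the card's barriers lie. At 0.9 kcal/mol too high, the estimate's miss is smaller than the card's mean error of 2.0 kcal/mol. At the saddle point, for C5-C7 the card's middle eight tenths run from 2.16 Å to 2.31 Å, the card's estimate is 2.28 Å, the calculated length 2.30 Å; for O4-C6 the card's middle eight tenths run from 2.09 Å to 2.28 Å, the card's estimate is 2.20 Å, the calculated length 2.06 Å. The saddle point is early, judged by how far the bond changes have come.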